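Bonds to make and break, by their labels, start from the reaction as drawn: `C[Si](C)(C)c1cc[c:2](-[c:6]2[n:1][o:5][c:9](=O)[o:4]2)cn1>>C[Si](C)(C)c1cc[c:2]([N:1]=[C:6]=[O:4])cn1.O=[C:9]=[O:5]`. As drawn, from left to right, this step is a loss of carbon dioxide from a dioxazolone to an isocyanate (the Lossen type).

C2-N1 forms. C2-C6, N1-O5 and C9-O4 break. C6-O4 rises to a double bond, and O5-C9 rises to a double bond as well.

Now the molecules. The reactant `C[Si](C)(C)c1cc[c:2](-[c:6]2[n:1][o:5][c:9](=O)[o:4]2)cn1` is a pyridine with two substituents. A trimethylsilyl group sits on the ring carbon next to the ring nitrogen, and the carbon para to that one carries a five-membered dioxazolone ring. In the labels, that pyridine carbon is C2, and the dioxazolone carbon bonded to it is C6. The dioxazolone atoms in order are C6, N1, O5, C9 and O4, with O4 bonded back to C6. C6 has C2, N1 and O4 as neighbours. N1 has C6 and O5, and carries no substituent. C9 is the carbonyl carbon of the ring: it bears an oxygen outside the ring, plus O5 and O4. C2 has two pyridine carbons beside it, each with a hydrogen. The trimethylsilyl group and the pyridine nitrogen are bonded to none of the labelled atoms.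

The products are the isocyanate `C[Si](C)(C)c1cc[c:2]([N:1]=[C:6]=[O:4])cn1` and carbon dioxide `O=[C:9]=[O:5]`. What is new in the isocyanate: C2 now bears N1, and C6 has just two neighbours, N1 and O4, with O4 at the end of the chain. What is new in the carbon dioxide: C9 stands free of the pyridine fragment and bears O5 and its carbonyl oxygen.

B3LYP-D3(BJ)/def2-SVP, gas phase, for energies, geometries and harmonic frequencies alike; in this class one molecule passes through the saddle point, and both barriers count from the reactant at its lowest located minimum. The energy that vibrations keep at absolute zero, the zero-point energy, differs between starting point and saddle point: that difference is added. The barrier goes from 42.0 kcal/mol in electronic energy to 38.8 kcal/mol with zero-point energy: by -3.2 kcal/mol. In the 233 reactions counted for this class the median correction is -3.2 kcal/mol, four in five from -3.3 kcal/mol to -3.0 kcal/mol. A margin of 0.2 kcal/mol around the electronic barrier less 3.2 kcal/mol took in at least four in five of these reactions: keep it for a further reaction. 42.0 kcal/mol less 3.2 kcal/mol leaves 38.8 kcal/mol; computed: 38.8 kcal/mol; the gap, 0.0 kcal/mol, lies inside the margin.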